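Both sides of this step carry the same bonds and the same drawing: every ring, both amide arms and all the substituents keep their places. The molecule is `c12[n:7]([CH2:3]C(=O)NC(C)(C)C)[c:6]([cH:5]c2cc(C(C)(C)C(=O)NC(C)(C)C)cc1)-[c:1]1[cH:2]ccc[c:4]1[O:10]C`. Its core is an indole. The ring nitrogen N7 leads through a methylene carbon to a carbonyl, and that amide ends in a nitrogen bearing a tert-butyl group. The benzo ring of the indole holds a carbon with two methyl groups, and this carbon leads to a second amide of the same kind. At C6, bonded to N7, a benzene ring is attached through C1. The origin of both geometries and energies is the neural network potential OrbMol v2. The moving part is the bond C1-C6, with the benzene ring on one side and the whole indole with its amide arms on the other. What happens here is a rotation about the bond between two aromatic rings, through the plane. Next to the axis, N7 bears a methylene carbon, C5 bears a hydrogen, C4 bears a methoxy group and C2 bears a hydrogen. Going through the plane brings C4 past C5 and C2 past N7. Only this passage was computed, not the one that brings C4 past N7.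

The drawing leaves several questions open. How far apart do the two ring planes lie at the ends of the path, and how far do they come together at the top? Which contact is tightest as the methoxy edge goes by, and what does the other edge give? Does the axis stretch, and does the angle at C6 open to make room? How tall is the barrier, and do the two ends lie at one energy?

The shape comes first. The twist of one ring against the other reads 2° at the top, against about 65° at the outset and about 60° at the finish. The torsion C4-C1-C6-N7 is 180° at the top. The two edges come next. On the edge where C4 faces C5, the closest contact at the top is O10···H5 at 2.09 Å. Where C2 passes N7, the nearest approach is H2···H3 at 1.85 Å. At the hinge itself, C1-C6 is 1.48 Å at all three points. At the outset the angle C1-C6-C5 is 130°, at the top 128°, at the finish 129°.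

The energies complete the walk. Energies are gas-phase electronic energy, counted from the starting minimum. The passage through the plane costs a barrier of 8.6 kcal/mol. The path started from a single starting conformer. Counted from the start, the final form is 1.5 kcal/mol higher. The same top also presents a barrier of 7.1 kcal/mol for the way back. The potential was trained to match ωB97M-V/def2-TZVPD.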